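Look at what sits around the reacting atoms. One molecule is `[H]/[N:4]=[CH:9]/O`: its carbon C9 is doubly bonded to the nitrogen N4 and carries a hydroxyl group. The other is `[H]/N=C\[CH2:6][CH:3]=[C:1]=C`: here C6 is a methylene carbon with an imine carbon on one side and C3, the start of an allene, on the other. C1 is the central carbon of that allene, and H6 is one of the hydrogens on C6.

Which bonds must change to reach `[H]/N=C\[CH:6]=[CH:3]\[C:1](=C)[CH:9]([NH2:4])O`? C9-C1 forms and N4-H6 forms. C6-H6 breaks. In the drawing C1-C3 drops to a single bond, C3-C6 rises to a double bond, and C9-N4 drops to a single bond. Count the atoms involved and you find a ring of six at the transition state.

What would you expect from the structures alone? A forecaster who saw no numbers reasoned that six atoms shifting their electrons in a cycle should pass through a single transition state with no intermediate, so the path should run in one continuous stage. It reasoned that a carbon-hydrogen bond must be broken in the same event in which a carbon-carbon bond is made, so the reaction should need considerable thermal activation. On timing, the forecaster thought that the carbon attack would polarize the allene and make the hydrogen on C6 acidic, so the carbon-carbon bond should develop before the hydrogen moves to nitrogen. The forecaster judged that bond making and bond breaking would both be roughly midway at the top, so the transition state should lie in the middle of the path.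

Now walk along the path. Two conventions come with it: by bond order is meant the Wiberg bond order in the IAO basis, and what follows is electronic energy at B3LYP-D3(BJ)/def2-SVP in the gas phase wherever nothing else is named, with each barrier counted from the complex of the two partners.

Where do the atoms stand at the reactant end? Keep your eye on the position of H6 between C6 and N4, and on the distance from C9 to C1: 2% into the stretch of the path in which the bonds change, the electronic energy at B3LYP-D3(BJ)/def2-SVP in the gas phase stands at 12.8 kcal/mol above the complex of the two partners; C9-C1 is 2.73 Å long (bond order 0.02), N4-H6 is 1.80 Å long (0.09), C6-H6 is 1.12 Å long (0.81).

Next, go to the top of the profile and look at the same three contacts again. There, 36% into that stretch the energy stands at 32.4 kcal/mol; C9-C1 is 2.47 Å long (bond order 0.21), N4-H6 is 1.19 Å long (0.58), C6-H6 is 1.54 Å long (0.29). Compare the two sets of lengths and bond orders for yourself.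

How high is the top? The calculation gives a 32.4 kcal/mol barrier in electronic energy above the complex of the two partners at B3LYP-D3(BJ)/def2-SVP in the gas phase. On the same geometries the calculation also gives a 41.2 kcal/mol barrier in electronic energy above the complex of the two partners at ωB97M-V/def2-TZVP//B3LYP-D3(BJ)/def2-SVP in the gas phase. On the height: the blind forecast of 28.0 kcal/mol for the barrier in electronic energy above the complex of the two partners at B3LYP-D3(BJ)/def2-SVP in the gas phase came out 4.4 kcal/mol too low.

Is there a resting place anywhere on the way? On the shape of the path: the blind forecast that the path would run in one stage holds: the path runs in one stage.

Where does the top sit? In the calculation the transition state lies at 36% of the stretch of the path in which the bonds change. On its position: the blind forecast that the transition state would be central holds: judged by how far the bond changes have come, the transition state is central.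

And which new bond moves when? The calculation finds that N4-H6 is half changed at 32% of the stretch of the path in which the bonds change, while C9-C1 is half changed at 59% of that stretch. On the sequence: the blind forecast that C9-C1 would change before N4-H6 along the path does not hold: along the path N4-H6 changes before C9-C1.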